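A piperidine ring lies at the centre of this molecule, `N1([C@H](CO[C:4]([N:6]2[CH2:2][CH2:8][NH:9][CH2:1][CH2:7]2)=[O:3])CCC[C@@H]1c1cc(F)cc(F)c1)S(=O)(=O)c1ccc(Cl)cc1`, and its nitrogen carries a sulfonyl group that leads on to a benzene ring with chlorine opposite the sulfur. One carbon beside the piperidine nitrogen bears a phenyl ring with fluorine at both meta positions. The other carbon beside that nitrogen bears a methylene group, whose oxygen joins the carbonyl carbon C4, with O3 as the carbonyl oxygen. C4 is bonded to N6, and through this carbamate link the piperazine ring hangs from the piperidine on a flexible tether. Coordinates and energies are those of a neural network potential named OrbMol v2. The present case concerns the ring N6-C2-C8-N9-C1-C7, whose last member is bonded back to N6. The motion is a piperazine ring leaving its chair. The ring carbons C2, C8, C1 and C7 carry hydrogens alone. N6 and N9 face each other across the ring; N6 bears the carbamate, and N9 bears H9 and no other substituent.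

The drawing leaves several matters open. Which way does H9 point in the starting chair? What shape does the ring reach at the end of the step? Does N6 keep its geometry along the path? How far does the ring pucker? How does the carbamate tilt about C4-N6? What does the step cost in energy?

H9 on N9 is axial in the starting chair. From the chair the ring passes to a boat-like form. The angle sum at N6 goes from about 360° in the chair to 360° at the saddle point and to about 360° in the boat-like form. The total pucker of the ring moves from 0.52 Å through 0.55 Å in the transition structure to 0.69 Å. The tilt about C4-N6, counted from flat, measures about 0° at the saddle point. The potential mimics ωB97M-V in def2-TZVPD. The energies now follow the same path from the first chair onward. Numbers mean gas-phase electronic energy, measured from the first minimum, if nothing else is said. The path passes over a saddle point 5.8 kcal/mol above the start in electronic energy and carries a free energy barrier of 6.1 kcal/mol at 298 K (low modes after Grimme). A single initial conformer lies behind the barrier. The end lies 4.1 kcal/mol above the start in electronic energy. The boat-like form is held in its basin by 1.7 kcal/mol in electronic energy for the reverse step. The free energy of the step at 298 K comes to 4.0 kcal/mol. The present account ends at the boat-like form. The step ends before the opposite chair, which was not calculated.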